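`O=c1o[cH:6][cH:1][cH:5][cH:4]1.C1CC1[CH:8]=[CH2:9]>>O=C1O[C@H:6]2[CH:1]=[CH:5][C@@H:4]1[CH2:9][C@H:8]2C1CC1`

`O=c1o[cH:6][cH:1][cH:5][cH:4]1.c1cc([CH:8]=[CH2:9])cs1>>O=C1O[C@@H:6]2[CH:1]=[CH:5][C@H:4]1[CH2:9][C@@H:8]2c1ccsc1`

Each of the two reactions drawn here, read from left to right, is a Diels-Alder reaction of a 2-pyrone with an alkene.

The single change between the two structures is the group on C8: a cyclopropyl group in the cyclopropyl member, a 3-thienyl group in the 3-thienyl member. C8 is one of the atoms that gain a bond, and the group stands directly on it. The pyrone is the same in both members: a six-membered ring in which a ring oxygen and a carbonyl carbon are bonded to each other, and the four carbons C4, C5, C1 and C6 run in a row. C6 is bonded to the ring oxygen, C4 to the carbonyl carbon. The alkene has its double bond at C9-C8, and C9 is a bare methylene end. In both members two bonds form, C4-C9 and C6-C8, and as drawn no bond breaks. C9-C8 drops to a single bond, C4-C5 and C1-C6 each drop to a single bond, and C5-C1 rises to a double bond. Each product is a bridged bicyclic lactone. C4 and C6 are its bridgeheads, joined by three bridges: C5 and C1 with their double bond, the carbonyl carbon and the ring oxygen, and C9 and C8.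

Both members' barriers are counted from the separated molecules; every barrier below is computed at B3LYP-D3(BJ)/def2-SVP in the gas phase; gaps of 1.0 kcal/mol or less are left uncalled; both kinds of energy are computed on one set of geometries, optimised at B3LYP-D3(BJ)/def2-SVP, with the harmonic frequencies from there; zero-point-corrected means that the zero-point energy of the harmonic vibrations is added to the electronic energy.

In electronic energy the calculation gives 17.6 kcal/mol for the cyclopropyl member and 16.0 kcal/mol for the 3-thienyl member; the gap is 1.6 kcal/mol, and the lower barrier is the 3-thienyl member's.

In the zero-point-corrected energy the barrier is 19.1 kcal/mol for the cyclopropyl member and 17.5 kcal/mol for the 3-thienyl member; the 3-thienyl member's is the lower by 1.6 kcal/mol.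

The change from electronic energy to the zero-point-corrected energy moves the cyclopropyl member's barrier by +1.5 kcal/mol and the 3-thienyl member's by +1.5 kcal/mol; the gap, the 3-thienyl member's barrier less the cyclopropyl member's, stays at -1.6 kcal/mol: unchanged to the tenth.

Across 178 counted pairs of 125 reactions in this class, a gap moves by 0.1 kcal/mol in the median where a barrier moves by 1.5 kcal/mol (sizes alone), and by 0.2 kcal/mol or less in eight pairs of ten; the order that is called in electronic energy, in 128 pairs, stands in the zero-point-corrected energy in 126, is turned round in none and is too close to call in 2; this pair is among those counted.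

When a further pair of the class is taken up, carry the gap over from electronic energy to the zero-point-corrected energy unchanged and allow 0.2 kcal/mol, which covers eight cases of ten; a single barrier is another matter: its median move, 1.5 kcal/mol, is at least twice the gap's, 0.1 kcal/mol; these numbers are on the change of the kind of energy alone, not on how true the harmonic treatment is.

With 0.0 kcal/mol, the move of this pair's gap lies within the allowance of 0.2 kcal/mol; and the order stands: the lower barrier is the 3-thienyl member's in electronic energy and in the zero-point-corrected energy.

How often such an estimate holds was counted on some computed cases of the class; for further cases it may hold less often.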